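The ring of atoms in which the bonds change has six members at the saddle point, and the reaction as drawn carries every one of them: `C[C@H:6]1O[CH2:9][C@H:1]2C[C@H:4]21>>C[C:6]1=[CH:4]C[CH:1]=[CH:9]O1.[H][H]`. A hydrogen-hydrogen bond forms, a carbon-carbon bond breaks, two carbon-hydrogen bonds break and two carbon-carbon single bonds become double bonds: this step and the other members of its class, steps that start from one molecule, taken from two public data sets and computed anew, share this pattern of bonds. For the class it counts which bonds change and which of them share an atom, nothing else in the molecule; no member has more than 8 non-hydrogen atoms.

At the saddle point that ring runs H6, C6, C4, C1, C9, H9. The starting material is a bicycle. Its five-membered ring is made of C6, the ring oxygen, C9, C1 and C4. A methylene carbon is bonded to both C1 and C4, and these three carbons make up a three-membered ring. C6 carries a methyl group, the ring oxygen, C4 and H6. C9 is a methylene carbon between the ring oxygen and C1, and H9 is one of its two hydrogens. C1 and C4 each carry one hydrogen.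

On the way to the products, C6-H6 and C9-H9 break and H6-H9 forms, which sends off a molecule of dihydrogen. C1-C4 breaks, and the three-membered ring opens. What is new in the organic product is a six-membered ring of five carbons and the oxygen, a pyran ring. In it C6-C4 rises to a double bond, and so does C9-C1. C6 now bears the methyl group and no hydrogen, and C9 bears a single hydrogen.

Measured from the minimum at the reactant end of the path, the two barriers share one level, B3LYP-D3(BJ)/def2-SVP in the gas phase, which also gave geometries and harmonic frequencies; in this class one molecule passes through the saddle point. At absolute zero the vibrations still hold energy, the zero-point energy; its change up to the saddle point corrects the electronic barrier. This step has an electronic barrier of 76.5 kcal/mol; with zero-point energy it stands at 70.0 kcal/mol: a correction of -6.5 kcal/mol. The class is counted over 32 steps: their median correction is -7.0 kcal/mol, and four in five of them fall between -7.8 kcal/mol and -5.8 kcal/mol; the step told here lies inside that range. For a further step of the class: its electronic barrier less 7.0 kcal/mol, margin 1.2 kcal/mol: enough in at least four of five counted steps. Tried on this step: 76.5 kcal/mol with 7.0 kcal/mol taken off comes to 69.5 kcal/mol; the calculation gives 70.0 kcal/mol: 0.5 kcal/mol off, inside the margin. B3LYP-D3(BJ)/def2-SVP puts this step's electronic barrier too low: on the same geometries ωB97M-V/def2-TZVP gives 83.5 kcal/mol.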